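Start from the drawn partners. In `O=[C:5]=[C:9](F)F` C5 carries the oxygen and is double-bonded to C9, and C9 carries two fluorines. In `FC(F)(F)O[C:6]#[C:2]C(F)(F)F` C6 and C2 share the triple bond; C6 bears the trifluoromethoxy group and C2 the trifluoromethyl group. In the names used below, C5 is the carbonyl carbon, C2 the lighter-group carbon and C6 the heavier-group carbon.

The fork is a matter of which end of the triple bond meets which end of the partner. One path is `O=[C:5]=[C:9](F)F.FC(F)(F)O[C:6]#[C:2]C(F)(F)F>>O=[C:5]1[C:9](F)(F)[C:6](OC(F)(F)F)=[C:2]1C(F)(F)F`: C5-C2 forms and C9-C6 forms, giving `O=C1C(C(F)(F)F)=C(OC(F)(F)F)C1(F)F`. The other is `O=[C:5]=[C:9](F)F.FC(F)(F)O[C:6]#[C:2]C(F)(F)F>>O=[C:5]1[C:9](F)(F)[C:2](C(F)(F)F)=[C:6]1OC(F)(F)F`: C5-C6 forms and C9-C2 forms, giving `O=[C:5]1[C:6](OC(F)(F)F)=[C:2](C(F)(F)F)[C:9]1(F)F`. Each product holds a four-membered ring with one carbonyl group, one carbon carrying two fluorines and one ring double bond. They differ in which group stands on the double-bond carbon joined to the carbonyl: trifluoromethyl in the one, trifluoromethoxy in the other. On both paths C9-C5 drops to a single bond, and C2-C6 goes from triple as drawn to double as drawn.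

Open questions: how far has each new bond come at each transition state? How high is each barrier from the shared zero? Do the ends of the paths differ in energy? How evenly do the two new bonds move?

Bond progress comes up now, and the bond orders are of Wiberg's kind, in the IAO basis, at B3LYP-D3(BJ)/def2-SVP. Take the path that joins C5 to C2. C5-C2 has covered 33% of the way to its product bond order at the transition state of the lighter-group carbon to carbonyl carbon path, and C9-C6 has covered 7% of the way to its product bond order. On average the two forming bonds stand at 20% of their change in bond order.

Over to the path that joins C5 to C6. C5-C6 has covered 31% of the way to its product bond order at the transition state of the heavier-group carbon to carbonyl carbon path, and C9-C2 has covered 9% of the way to its product bond order. On average the two forming bonds stand at 20% of their change in bond order.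

Energies next. The level is ωB97M-V/def2-TZVP//B3LYP-D3(BJ)/def2-SVP in the gas phase, the energies are given in electronic energy and a barrier is counted from the complex of the two partners, unless something else is named. Taking the two barriers in the order the fork was drawn, from the lighter-group carbon to carbonyl carbon path to the heavier-group carbon to carbonyl carbon path the barrier in electronic energy above the complex of the two partners at ωB97M-V/def2-TZVP//B3LYP-D3(BJ)/def2-SVP in the gas phase goes up by 2.8 kcal/mol, from 14.2 kcal/mol to 17.0 kcal/mol. The verdict of the calculation on the fork: the lighter-group carbon to carbonyl carbon path is favoured over the heavier-group carbon to carbonyl carbon path, of the paths computed.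

And the ends of the two paths? The reaction energy in electronic energy between the minima at the two ends of the path at ωB97M-V/def2-TZVP//B3LYP-D3(BJ)/def2-SVP in the gas phase on the lighter-group carbon to carbonyl carbon path, -79.2 kcal/mol, and that on the heavier-group carbon to carbonyl carbon path, -78.5 kcal/mol, are about the same.

Back to the transition states, one question at a time. Where do they stand along their paths? The transition state is early in both paths. How much bond change has each pair made? The mean share of their change in bond order that the two forming bonds have made at the transition state of the lighter-group carbon to carbonyl carbon path, 20%, and that at the transition state of the heavier-group carbon to carbonyl carbon path, 20%, are about the same. Which new bond has come further on each path? At the transition state of the lighter-group carbon to carbonyl carbon path, C5-C2 is further along than C9-C6, and C5-C6 is further along than C9-C2 at the transition state of the heavier-group carbon to carbonyl carbon path. How evenly do the two bonds move? The synchronicity at the transition state of the heavier-group carbon to carbonyl carbon path, 0.47, is larger than that at the transition state of the lighter-group carbon to carbonyl carbon path, 0.35.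

Last, a second pair of barriers for these notes: the calculation has a barrier of 10.7 kcal/mol in electronic energy above the complex of the two partners at B3LYP-D3(BJ)/def2-SVP in the gas phase on the lighter-group carbon to carbonyl carbon path, beside a barrier of 14.0 kcal/mol in electronic energy above the complex of the two partners at B3LYP-D3(BJ)/def2-SVP in the gas phase on the heavier-group carbon to carbonyl carbon path.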